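Start with what you can read off `Cl[C:2]#[N+:6][O-:9].CN(C)[C:8]#[N:3]>>CN(C)[c:8]1[o:9][n:6][c:2](Cl)[n:3]1`: in the left-hand molecule, C2 carries a chlorine atom, N6 carries a formal positive charge and O9 a formal negative charge; in the right-hand molecule, C8 carries a dimethylamino group and N3 is the bare end of the cyano group.

As drawn, from left to right, this step is a 1,3-dipolar cycloaddition of a nitrile oxide to a cyano group.

Which atoms meet? You pair the ends: C2-N3 forms and O9-C8 forms, two new bonds. What becomes of the triple bonds? C2-N6 and N3-C8 are triple as drawn in the reactants, and in the product each is a bond of a five-membered ring. Who supplies that ring? The left-hand molecule brings three of its atoms, C2, N6 and O9, and the cyano group brings two, C8 and N3. And the formal charges? The product shows none on N6 or O9.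

Barriers are told in electronic energy, at B3LYP-D3(BJ)/def2-SVP; the zero of every barrier is the separated molecules; a solvent model enters by single points alone, on the geometries optimised in the gas phase.

In the gas phase this step's barrier is 5.4 kcal/mol; in a conductor-like polarizable continuum model of toluene it is 7.8 kcal/mol; that makes a shift of +2.4 kcal/mol.

With 66 steps of this class counted, the median shift of the barrier is +2.0 kcal/mol; eight of ten lie between +1.4 kcal/mol and +2.7 kcal/mol; this step, itself counted, lies within that span.

With a further step of the class in view, the barrier in the conductor-like model of toluene is estimated as the one in the gas phase plus 2.0 kcal/mol; the margin that goes with the estimate is 0.7 kcal/mol (so far does the span reach from its median); the margin takes up the spread of the shift: how near a continuum model comes to a real solvent is another matter.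

Carried out on this step, the rule gives 5.4 kcal/mol plus 2.0 kcal/mol, that is 7.4 kcal/mol; computed in the conductor-like model of toluene, the barrier is 7.8 kcal/mol, a distance of 0.4 kcal/mol, inside the margin; with nothing added the gap would be 2.4 kcal/mol.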